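`C=[C:9]=[CH:7][CH:8]=[C:4]=[N:6]C`

Student: If a paper quotes a barrier for this ring closure, how far does that number depend on the level it was obtained with?

Tutor: Begin with the ring of atoms in which the bonds change. At the saddle point the reacting atoms N6, C4, C8, C7 and C9 form a ring of five. The open chain is `C=[C:9]=[CH:7][CH:8]=[C:4]=[N:6]C`. Read along it: N6 carries a methyl group and is doubly bonded to C4, C4 is doubly bonded to C8, C8 is singly bonded to C7, and C7 is doubly bonded to C9, which holds a terminal methylene end through a further double bond. N6 and C9 are the two ends of this five-atom stretch. In the product `C=[C:9]1[N+:6](C)=[C-:4][CH:8]=[CH:7]1` they are joined: N6-C9 forms, and that is the one new bond of the step. Around it the drawn bonds shift. C8-C4 drops to a single bond, C7-C9 drops to a single bond, and C8-C7 rises to a double bond. The methylene end stays outside the ring, still doubly bonded to C9. As drawn, N6 now bears a positive formal charge and C4 a negative one.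

Now the procedure. The saddle point and the minima on both sides of it were optimised at B3LYP-D3(BJ)/def2-SVP, and each further level is a single point on those structures. Two things are open. How high is the climb at each level? And by what amount does each of the further levels move it away from the value of the geometry's own level?

One convention before any energy: what follows is electronic energy at B3LYP-D3(BJ)/def2-SVP in the gas phase wherever nothing else is named, with each barrier counted from the minimum at the reactant end of the path.

For the climb from the open chain to the saddle point, the barrier in electronic energy above the minimum at the reactant end of the path in the gas phase, always with the saddle point and the minima on both sides as optimised at B3LYP-D3(BJ)/def2-SVP, comes to 31.5 kcal/mol at B3LYP-D3(BJ)/def2-SVP, 37.3 kcal/mol at M06-2X/def2-TZVP and 35.6 kcal/mol at ωB97M-V/def2-TZVP.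

The reaction energies come next, in the same order of levels. The geometry's own level yields a reaction energy of -4.4 kcal/mol in electronic energy between the minima at the two ends of the path at B3LYP-D3(BJ)/def2-SVP in the gas phase. The next level returns a reaction energy of -4.1 kcal/mol in electronic energy between the minima at the two ends of the path at M06-2X/def2-TZVP//B3LYP-D3(BJ)/def2-SVP in the gas phase. The remaining one has a reaction energy of -7.2 kcal/mol in electronic energy between the minima at the two ends of the path at ωB97M-V/def2-TZVP//B3LYP-D3(BJ)/def2-SVP in the gas phase.

That leaves your actual question, the shifts of the barrier. Going from B3LYP-D3(BJ)/def2-SVP to M06-2X/def2-TZVP//B3LYP-D3(BJ)/def2-SVP, in electronic energy in the gas phase, raises the barrier, counted from the minimum at the reactant end of the path, by 5.8 kcal/mol. Going from B3LYP-D3(BJ)/def2-SVP to ωB97M-V/def2-TZVP//B3LYP-D3(BJ)/def2-SVP, in electronic energy in the gas phase, raises the barrier, counted from the minimum at the reactant end of the path, by 4.1 kcal/mol.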